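`C[NH:7][C:1](=[O:9])/[C:2](O)=[N:6]\O`

Look at the bonds that have to be made and broken. N7-N6 forms and N7-C1 breaks, and that is the whole skeleton of the change: the methylamino nitrogen N7 leaves the carbonyl carbon C1 and ends up on the oxime nitrogen N6. Here is the labelled reaction: `C[NH:7][C:1](=[O:9])/[C:2](O)=[N:6]\O>>C[NH:7][N:6](O)[C:2](O)=[C:1]=[O:9]`.

What else do the drawings show? In the reactant `C[NH:7][C:1](=[O:9])/[C:2](O)=[N:6]\O`, C2-C1 is a single bond, and it rises to a double bond in the product `C[NH:7][N:6](O)[C:2](O)=[C:1]=[O:9]`. C2-N6 is drawn double in the reactant and drops to a single bond. C1 keeps its oxygen O9 and is now doubly bonded on both sides.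

Which atoms make up the ring at the saddle point? You trace N7, C1, C2 and N6: four of the five labelled atoms form the ring there, and O9 stands outside it.

The saddle point and the minima on both sides were optimised at B3LYP-D3(BJ)/def2-SVP. The other levels are single points on those structures. So you have two questions. How does the barrier differ when you go to each of the other levels? And how high is it at each?

You need a convention for the energies: what follows is electronic energy at B3LYP-D3(BJ)/def2-SVP in the gas phase wherever nothing else is named, with each barrier counted from the minimum at the reactant end of the path.

Start with the dispersion term. The comparison with and without it is plain: at B3LYP-D3(BJ)/def2-SVP, in electronic energy, the D3(BJ) dispersion term moves the barrier, counted from the minimum at the reactant end of the path, by 0.7 kcal/mol, which counts as about the same.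

Next, take the two levels with the triple-zeta basis set. For the first of them, in electronic energy in the gas phase, the change from B3LYP-D3(BJ)/def2-SVP to M06-2X/def2-TZVP//B3LYP-D3(BJ)/def2-SVP raises the barrier, counted from the minimum at the reactant end of the path, by 3.3 kcal/mol. For the second, in electronic energy in the gas phase, the change from B3LYP-D3(BJ)/def2-SVP to ωB97M-V/def2-TZVP//B3LYP-D3(BJ)/def2-SVP raises the barrier, counted from the minimum at the reactant end of the path, by 1.1 kcal/mol.

Now the barriers themselves, in the same order. How high is the climb? As computed, keeping the structures of the saddle point and of the minima on both sides as B3LYP-D3(BJ)/def2-SVP gave them, the barrier in electronic energy above the minimum at the reactant end of the path in the gas phase is 89.7 kcal/mol at B3LYP-D3(BJ)/def2-SVP, 90.5 kcal/mol at B3LYP/def2-SVP, 93.0 kcal/mol at M06-2X/def2-TZVP and 90.8 kcal/mol at ωB97M-V/def2-TZVP.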